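The step joins two molecules, and the groups on their reacting atoms can be read straight from the drawing. The reaction is `C[CH2:4]O.N/[CH:2]=[CH:3]/[CH:7]=O>>C[CH:4](O)[CH2:3][CH:2](N)[CH:7]=O`. In `C[CH2:4]O`, C4 carries a methyl group, a hydroxyl group and the hydrogen H4. In `N/[CH:2]=[CH:3]/[CH:7]=O`, C2 carries the amino group and C3 carries the formyl group, whose carbon is C7, and a double bond joins C2 to C3. On the right of the arrow, C2 bears both the amino group and the formyl group, while C3 bears the former H4 and the carbon C4. Three bonds form and two break. C2-C7 forms and C3-C7 breaks, so the formyl group moves from C3 to the neighbouring C2. C4-H4 breaks, and C3-H4 and C4-C3 form, so both fragments of that bond end up on C3. C2-C3 drops to a single bond. The drawing leaves open how high the pass between the two sides is, where on the way it lies, and how the changing bonds are timed against one another.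

In what comes next, energies are given in electronic energy at B3LYP-D3(BJ)/def2-SVP in the gas phase, unless something else is named, and a barrier is counted from the complex of the two partners. For the bonds, the bond orders are of Wiberg's kind, in the IAO basis. The distances to watch are those from C7 to C2 and to C3, and those from H4 to C3 and to C4, with C4-C3 beside them. 1% into the stretch of the path in which the bonds change, the electronic energy at B3LYP-D3(BJ)/def2-SVP in the gas phase stands at 47.5 kcal/mol above the complex of the two partners; C2-C7 is 2.08 Å long (bond order 0.12), C3-H4 is 2.10 Å long (0.03), C4-C3 is 3.01 Å long (0.01), C3-C7 is 1.48 Å long (1.04), C4-H4 is 1.10 Å long (0.91).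

Where does the transition state lie? The transition state lies at 59% of the stretch of the path in which the bonds change. How high does it stand? The climb comes out as a barrier of 88.9 kcal/mol in electronic energy above the complex of the two partners at B3LYP-D3(BJ)/def2-SVP in the gas phase. Beside it stands a barrier of 89.3 kcal/mol in electronic energy above the complex of the two partners at ωB97M-V/def2-TZVP//B3LYP-D3(BJ)/def2-SVP in the gas phase. How far have the bond changes come at that point? Judged by how far the bond changes have come at the transition state, 44% on average (under 40% early, over 60% late), the transition state is central; the per cent of the stretch says where it lies on the way, which is another measure. Which bonds have come further at the transition state? C2-C7 is further along than C4-C3 at the transition state, and C3-C7 is further along than C4-H4 at the transition state.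

Do the bonds change together or one after the other? Along the path C4-C3 lags behind C2-C7, and along the path C3-C7 changes before C4-H4. For two of the new bonds, C2-C7 is half changed at 44% of the stretch of the path in which the bonds change, and C4-C3 is half changed at 75% of that stretch. Along the path the bonds change in one stage.

Next comes C3, which ends up bearing the former H4 and C4. 75% into the stretch of the path in which the bonds change, the electronic energy at B3LYP-D3(BJ)/def2-SVP in the gas phase stands at 82.4 kcal/mol above the complex of the two partners; C2-C7 is 1.56 Å long (bond order 0.88), C3-H4 is 1.16 Å long (0.73), C4-C3 is 2.38 Å long (0.50), C3-C7 is 2.16 Å long (0.15), C4-H4 is 1.51 Å long (0.22). The point at 75% of that stretch is not the path's end: its energy stands 91.9 kcal/mol above the minimum at the product end of the path. The calculation finds a -9.5 kcal/mol reaction energy in electronic energy between the minima at the two ends of the path at B3LYP-D3(BJ)/def2-SVP in the gas phase.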